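Which bonds change in `C=C(C)[N:7](O)[O:5][CH3:9]>>C=C(C)[N+:7](O)([O-:5])[CH3:9]`, and what margin does this step leave for a further step of its class?

C9-N7 has to be made and C9-O5 has to be broken. What changes in this step is this: a carbon-nitrogen bond forms and a carbon-oxygen bond breaks; the class of this step holds steps that start from one molecule, taken from two public data sets and computed anew, that share one pattern of such changes with it. Membership goes by the changing bonds and by which of them share an atom, not by what else the molecule bears; the largest member has 10 non-hydrogen atoms.

The reactant is a single open-chain molecule built around the neutral nitrogen N7, which carries three single bonds. One of them goes to an isopropenyl group, whose attached carbon bears a methyl group and a terminal methylene joined to it by a double bond. The second goes to a hydroxy group. The third goes to O5, the oxygen of a methoxy group, and C9 is the carbon of that methoxy group, with its three hydrogens. C9 is bonded to O5 in the reactant and to N7 in the product, and the same molecule holds both ends of the change. At the saddle point C9, N7 and O5 form a ring of three atoms. In the product the new C9-N7 bond gives N7 a fourth substituent and a formal positive charge, while O5 is bonded to N7 alone and carries a formal negative charge.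

In this class one molecule passes through the saddle point; its barriers here are measured from the minimum at the reactant end of the path, at B3LYP-D3(BJ)/def2-SVP, on that level's own geometries and harmonic frequencies, the gas ideal at 1 atm, 298.15 K. To the electronic barrier are added the changes in zero-point energy and thermal enthalpy and the entropy term, which is minus the temperature times the change in entropy. This step's barrier is 71.0 kcal/mol in electronic energy and 68.6 kcal/mol in free energy: a correction of -2.4 kcal/mol. The entropy term alone comes to -0.1 kcal/mol: a single molecule keeps its translation and nearly all its rotation on the way to the saddle point. -1.6 kcal/mol is the median correction over 111 of the class's steps, and -2.4 kcal/mol to -0.5 kcal/mol holds four in five of them; the step told here lies at the lower end of that range. To estimate a further step of this class, take 1.6 kcal/mol off its electronic barrier and expect to be within 1.1 kcal/mol, as for at least four in five counted steps. Here: 69.4 kcal/mol with the median correction, 68.6 kcal/mol by the calculation: 0.8 kcal/mol apart, inside the margin.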